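`CC(=O)OC[S@@:9](=O)[O:3][CH2:6][C:5]#[CH:4]`

The ring in which the bonds change holds five atoms at the saddle point, S9, O3, C6, C5 and C4, in the reaction `CC(=O)OC[S@@:9](=O)[O:3][CH2:6][C:5]#[CH:4]>>CC(=O)OC[S@:9](=O)([CH:4]=[C:5]=[CH2:6])=[O:3]`. The step drawn here, read from left to right, is a [2,3] rearrangement of a propargyl sulfinate to an allenyl sulfone. On the left, O3 links S9 to C6, C6 is bonded to C5, and C5 is triple-bonded to the terminal carbon C4. On the right, S9 is bonded directly to C4, and O3 is a doubly bonded oxygen on S9 alone. Two drawn changes close the ring's account: C4-S9 forms and C6-O3 breaks. Around them, C5-C6 rises to a double bond, O3-S9 rises to a double bond, and the triple bond C4-C5 becomes a double bond, so C4, C5 and C6 end as an allene chain with C6 as its methylene end. The second oxygen on sulfur and the carbon chain with the ester group stay in place on S9. The saddle point and the minima on both sides were optimised at B3LYP-D3(BJ)/def2-SVP, and every other level here is a single point on those structures. How high does the saddle point stand above the reactant? What number does each other level place on it, and what does each level give for the reaction energy?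

Unless something else is named, barriers are counted from the reactant at its lowest located minimum and given in electronic energy, in the gas phase, at B3LYP-D3(BJ)/def2-SVP. The step has a 33.6 kcal/mol barrier above the reactant at its lowest located minimum, in electronic energy at B3LYP-D3(BJ)/def2-SVP in the gas phase. The first single point on these structures returns a 32.3 kcal/mol barrier above the reactant at its lowest located minimum, in electronic energy at B3LYP/6-31G(d)//B3LYP-D3(BJ)/def2-SVP in the gas phase. The second carries a 29.9 kcal/mol barrier above the reactant at its lowest located minimum, in electronic energy at B3LYP-D3(BJ)/6-31G(d)//B3LYP-D3(BJ)/def2-SVP in the gas phase. Third in the series comes a 35.2 kcal/mol barrier above the reactant at its lowest located minimum, in electronic energy at M06-2X/6-311+G(d,p)//B3LYP-D3(BJ)/def2-SVP in the gas phase. The fourth returns a 30.2 kcal/mol barrier above the reactant at its lowest located minimum, in electronic energy at M06-2X/def2-TZVP//B3LYP-D3(BJ)/def2-SVP in the gas phase. The fifth closes the series with a 32.2 kcal/mol barrier above the reactant at its lowest located minimum, in electronic energy at ωB97X-D/6-311+G(d,p)//B3LYP-D3(BJ)/def2-SVP in the gas phase.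

Now the reaction energies. The change from the left side to the right comes to a reaction energy of -1.4 kcal/mol between the reactant and the product, each at its lowest located minimum, in electronic energy at B3LYP-D3(BJ)/def2-SVP in the gas phase. The first single point brings a reaction energy of -5.7 kcal/mol between the reactant and the product, each at its lowest located minimum, in electronic energy at B3LYP/6-31G(d)//B3LYP-D3(BJ)/def2-SVP in the gas phase. The second brings a reaction energy of -6.8 kcal/mol between the reactant and the product, each at its lowest located minimum, in electronic energy at B3LYP-D3(BJ)/6-31G(d)//B3LYP-D3(BJ)/def2-SVP in the gas phase. The third has a reaction energy of -0.4 kcal/mol between the reactant and the product, each at its lowest located minimum, in electronic energy at M06-2X/6-311+G(d,p)//B3LYP-D3(BJ)/def2-SVP in the gas phase. The fourth has a reaction energy of -11.7 kcal/mol between the reactant and the product, each at its lowest located minimum, in electronic energy at M06-2X/def2-TZVP//B3LYP-D3(BJ)/def2-SVP in the gas phase. The fifth ends the series with a reaction energy of -4.9 kcal/mol between the reactant and the product, each at its lowest located minimum, in electronic energy at ωB97X-D/6-311+G(d,p)//B3LYP-D3(BJ)/def2-SVP in the gas phase.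

What remains is the barrier at each single point set against the geometry's own level. For the first single point, going from B3LYP-D3(BJ)/def2-SVP to B3LYP/6-31G(d)//B3LYP-D3(BJ)/def2-SVP, in electronic energy in the gas phase, lowers the barrier, counted from the reactant at its lowest located minimum, by 1.3 kcal/mol. For the second, going from B3LYP-D3(BJ)/def2-SVP to B3LYP-D3(BJ)/6-31G(d)//B3LYP-D3(BJ)/def2-SVP, in electronic energy in the gas phase, lowers the barrier, counted from the reactant at its lowest located minimum, by 3.7 kcal/mol. For the third, going from B3LYP-D3(BJ)/def2-SVP to M06-2X/6-311+G(d,p)//B3LYP-D3(BJ)/def2-SVP, in electronic energy in the gas phase, raises the barrier, counted from the reactant at its lowest located minimum, by 1.6 kcal/mol. For the fourth, going from B3LYP-D3(BJ)/def2-SVP to M06-2X/def2-TZVP//B3LYP-D3(BJ)/def2-SVP, in electronic energy in the gas phase, lowers the barrier, counted from the reactant at its lowest located minimum, by 3.4 kcal/mol. And for the fifth, going from B3LYP-D3(BJ)/def2-SVP to ωB97X-D/6-311+G(d,p)//B3LYP-D3(BJ)/def2-SVP, in electronic energy in the gas phase, lowers the barrier, counted from the reactant at its lowest located minimum, by 1.4 kcal/mol.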